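Student: In `C[C:1](Cl)=[C:9]=O.CC(C(C)C)=[C:3]=[O:4]>>C/C(C(C)C)=[C:3]1/[C@@:1](C)(Cl)[C:9](=O)[O:4]1`, which bonds change, and how does the path run from one side to the other?

Tutor: Let us start with the bonds. Two have to be made, C1-C3 and C9-O4. Neither is present in the reactants, and both are present in the product. Nothing breaks outright in the drawing. C1-C9 is drawn double in the reactant and drops to a single bond in the product, and C3-O4 likewise drops to a single bond.

The step drawn here, read from left to right, is a [2+2] cycloaddition of two ketenes to a 4-alkylidene beta-lactone (the diketene type).

Now read the atoms one by one. In the chlorinated ketene, C1 carries a methyl group and a chlorine, and it is doubly bonded to C9, which in turn is doubly bonded to an oxygen atom. In the other ketene, C3 stands between O4 and a carbon bearing a methyl group and an isopropyl group, with a double bond to each side. Both C1 and C9 come from the chlorinated ketene and both C3 and O4 from the other, so each new bond ties one molecule to the other.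

In the product, C1 has four neighbours: the methyl group, the chlorine, C3 and C9. C3 keeps its double bond to the carbon with the methyl and isopropyl groups, and that double bond stands outside the ring. C9 keeps its carbonyl oxygen and now also holds O4. The drawn product contains a four-membered ring. Going round it, one meets C1, C3, O4 and C9.

Two things stay open. Where on the path does the transition state lie? And do the two new bonds change together, or one after the other?

To follow them we need a yardstick. What follows is electronic energy at B3LYP-D3(BJ)/def2-SVP in the gas phase wherever nothing else is named, with each barrier counted from the complex of the two partners. By bond order is meant the Wiberg bond order in the IAO basis.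

Look at the two pairs of atoms joined by the new bonds, C1 with C3 and C9 with O4. At 3% of the stretch of the path in which the bonds change the electronic energy at B3LYP-D3(BJ)/def2-SVP in the gas phase is 16.3 kcal/mol above the complex of the two partners, with C1-C3 at 2.44 Å (bond order 0.08), C9-O4 at 2.47 Å (0.03).

Next, look for the top of the climb. Where is it? The transition state lies at 30% of the stretch of the path in which the bonds change. Look at the same two pairs of atoms there. At 30% of the stretch of the path in which the bonds change the electronic energy at B3LYP-D3(BJ)/def2-SVP in the gas phase is 25.3 kcal/mol above the complex of the two partners, with C1-C3 at 2.01 Å (bond order 0.40), C9-O4 at 2.17 Å (0.18).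

For this saddle point the calculation gives a barrier in electronic energy above the complex of the two partners at B3LYP-D3(BJ)/def2-SVP in the gas phase that comes to 25.3 kcal/mol. Right beside it stands a barrier in electronic energy above the complex of the two partners at ωB97M-V/def2-TZVP//B3LYP-D3(BJ)/def2-SVP in the gas phase that comes to 26.3 kcal/mol. Judged by how far the bond changes have come, the transition state is early.

Which of the two new bonds has come further at this place? At the transition state, C1-C3 is further along than C9-O4.

And over the whole stretch, how do the two bonds go? Along the path C9-O4 lags behind C1-C3. C1-C3 reaches half of its change at 35% of the stretch of the path in which the bonds change, and C9-O4 reaches half of its change at 55% of that stretch. How many stages does that make? Along the path the bonds change in one stage.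

What do the two new bonds look like in the ring at the next place to stop? At 99% of the stretch of the path in which the bonds change the electronic energy at B3LYP-D3(BJ)/def2-SVP in the gas phase is 16.9 kcal/mol below the complex of the two partners, with C1-C3 at 1.53 Å (bond order 0.95), C9-O4 at 1.40 Å (0.95). The point at 99% of that stretch is not the path's end: its energy stands 15.0 kcal/mol above the minimum at the product end of the path. The path has a reaction energy in electronic energy between the minima at the two ends of the path at B3LYP-D3(BJ)/def2-SVP in the gas phase that comes to -31.9 kcal/mol.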